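The starting molecule `C[c:6]1[c:1](N)[cH:8][nH][c:3]1C` is a five-membered ring of four carbons and one nitrogen that carries a hydrogen. C3 bears a methyl group and is bonded to the ring nitrogen. C6, next to it, bears the second methyl group. C1 carries the amino group, and C8 carries only a hydrogen and is bonded to the ring nitrogen on its other side.

What has to happen to reach `C[C:6]1=[C:1](N)[CH:8]2N[C:3]12C`? C3 and C8 are both neighbours of the nitrogen, and the new bond C3-C8 forms across the ring. That one bond divides the ring in two: a three-membered ring of C3, C8 and the nitrogen, and a four-membered ring of C3, C6, C1 and C8. In the product the only double bond drawn lies between C1 and C6, so the amino group and one methyl group stand on it, while the other methyl group stands on a carbon shared by both small rings.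

On which structures do the energies rest? The saddle point and the minima on both sides of it were optimised at B3LYP-D3(BJ)/def2-SVP in the gas phase, and every other level is a single point on those structures. As for the convention, what follows is electronic energy at B3LYP-D3(BJ)/def2-SVP in the gas phase wherever nothing else is named, with each barrier counted from the minimum at the reactant end of the path.

How high is the barrier at the geometry's own level? The climb to the saddle point comes out as a 96.6 kcal/mol barrier in electronic energy above the minimum at the reactant end of the path at B3LYP-D3(BJ)/def2-SVP in the gas phase.

What do the other levels give for the same climb? Leaving out the dispersion term, the calculation finds a 96.2 kcal/mol barrier in electronic energy above the minimum at the reactant end of the path at B3LYP/def2-SVP//B3LYP-D3(BJ)/def2-SVP in the gas phase. The next level yields a 95.9 kcal/mol barrier in electronic energy above the minimum at the reactant end of the path at M06-2X/def2-TZVP//B3LYP-D3(BJ)/def2-SVP in the gas phase. The last one yields a 93.9 kcal/mol barrier in electronic energy above the minimum at the reactant end of the path at ωB97M-V/def2-TZVP//B3LYP-D3(BJ)/def2-SVP in the gas phase.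

Where does the product end of the path lie? The geometry's own level has a 69.2 kcal/mol reaction energy in electronic energy between the minima at the two ends of the path at B3LYP-D3(BJ)/def2-SVP in the gas phase, and its partner in the same basis set has a 68.2 kcal/mol reaction energy in electronic energy between the minima at the two ends of the path at B3LYP/def2-SVP//B3LYP-D3(BJ)/def2-SVP in the gas phase. Then come a 64.0 kcal/mol reaction energy in electronic energy between the minima at the two ends of the path at M06-2X/def2-TZVP//B3LYP-D3(BJ)/def2-SVP in the gas phase and a 63.3 kcal/mol reaction energy in electronic energy between the minima at the two ends of the path at ωB97M-V/def2-TZVP//B3LYP-D3(BJ)/def2-SVP in the gas phase.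

How far does each barrier stand from that of the geometry's own level? Going from B3LYP-D3(BJ)/def2-SVP to B3LYP/def2-SVP//B3LYP-D3(BJ)/def2-SVP, in electronic energy in the gas phase, moves the barrier, counted from the minimum at the reactant end of the path, by 0.4 kcal/mol, which counts as about the same. Going from B3LYP-D3(BJ)/def2-SVP to M06-2X/def2-TZVP//B3LYP-D3(BJ)/def2-SVP, in electronic energy in the gas phase, moves the barrier, counted from the minimum at the reactant end of the path, by 0.7 kcal/mol, which counts as about the same. Going from B3LYP-D3(BJ)/def2-SVP to ωB97M-V/def2-TZVP//B3LYP-D3(BJ)/def2-SVP, in electronic energy in the gas phase, lowers the barrier, counted from the minimum at the reactant end of the path, by 2.7 kcal/mol.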